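How far along its path does the saddle point of this step lie, how does that position go with the reaction energy, inside the class and from class to class, and does this step go with its class?

The bonds to be made and broken are read from `CO[C:3]1=[C:1](C)[C@@H:10]2[O:7][C:11](=O)[C@@:2]1(F)[CH:6]=[CH:4]2>>O=[C:11]=[O:7].CO[c:3]1[c:2](F)[cH:6][cH:4][cH:10][c:1]1C`: no bond is made between atoms that were apart, and two are broken, C2-C11 and C10-O7. The left side is one molecule and the right side is two. The step drawn here, read from left to right, is a retro-Diels-Alder loss of carbon dioxide from the bicyclic adduct of a 2-pyrone and an alkyne.

The reactant `CO[C:3]1=[C:1](C)[C@H:10]2[CH:4]=[CH:6][C@:2]1(F)[C:11](=O)[O:7]2` is a bicycle with C2 and C10 as its bridgeheads. Three bridges of two atoms each run between these bridgeheads. One consists of C3 and C1, joined by a double bond. Another consists of C6 and C4, also joined by a double bond. The third consists of C11 and O7 and is a cyclic ester, with C11 as its carbonyl carbon. C2-C11 and C10-O7 are the two links that tie this ester bridge to the bridgeheads.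

Now the groups at the reacting atoms. C2 bears the fluorine and has no hydrogen, while C10 bears one hydrogen. C3, next to C2, bears the methoxy group. C1, next to C10, bears the methyl group. The methoxy and methyl groups therefore stand on the two ends of the C3-C1 double bond. C6 and C4 bear one hydrogen each.

Two products leave the step. The ester bridge departs as carbon dioxide, `O=[C:11]=[O:7]`, made up of C11, O7 and the carbonyl oxygen, and O7-C11 rises to a double bond. The six carbons C2, C3, C1, C10, C4 and C6 already form a six-membered ring in the reactant, and this ring stays closed. It becomes the benzene ring of `CO[c:3]1[c:1](C)[cH:10][cH:4][cH:6][c:2]1F`, which carries the fluorine on C2, the methoxy group on C3 and the methyl group on C1, with hydrogens on C6, C4 and C10. In that ring C2-C6, C2-C3, C4-C10 and C10-C1 gain double-bond character, and C6-C4 and C3-C1 become ring bonds of the benzene ring.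

Counted from the minimum at the reactant end of the path, the energies are electronic, at B3LYP-D3(BJ)/def2-SVP in the gas phase; how far a bond has come is measured by the share made of its change in Wiberg bond order from end to end of the path. 11.6 kcal/mol is the barrier, -55.6 kcal/mol the reaction energy. The saddle point has C2-C11 at 1.70 Å (bond order 0.69) and C10-O7 at 1.92 Å (bond order 0.46). On the mean the two breaking bonds have come 35% of their way at the saddle point; the 372 steps of its class computed alike show a median of 39%, eight of ten between 36% and 41%: this step lies at the lower edge of that span, within a point of its end. Halved at the median of their reaction energies, -53.4 kcal/mol, these steps show a median of 39% at the saddle points of the more downhill half and of 39% in the other half: within a point of each other: in this class the two halves do not part; this step is of the more downhill half. Over 167 classes computed alike the classes' saddle points lie at a median of 26% in the most downhill third of the classes, by their median reaction energies (-107.9 kcal/mol to -35.0 kcal/mol), of 39% in the middle third and of 51% in the third at the uphill end (-7.8 kcal/mol to +38.4 kcal/mol); this step's class, at -53.4 kcal/mol, stands in the first third; for related steps textbooks know this direction, the more downhill the earlier the saddle point, as the Hammond postulate. In 0 of every 100 steps of this step's class the bond that stands in C2-C11's place is further along at the saddle point than the one in C10-O7's, in 83 the other way round; in 17 the two are level or no call can be made; in this step C10-O7 is the further along. Eight of ten or more of the steps of this step's class keep within 3 points of its median; allow for as much on a next step of the class.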